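`[CH:9]#[N+:1][CH2-:2].CCC[C:8]1=[CH:4]CCC1`

Two bonds have to be made, C9-C4 and C2-C8, and the drawing breaks none. C4-C8, the double bond of the ring, drops to a single bond, and the C9-N1 triple bond drops to a double bond. The reaction as drawn is `[CH:9]#[N+:1][CH2-:2].CCC[C:8]1=[CH:4]CCC1>>CCC[C@:8]12CCC[C@H:4]1[CH:9]=[N:1][CH2:2]2`.

On the left stands `[CH:9]#[N+:1][CH2-:2]`. C9 carries one hydrogen and a triple bond to N1, N1 bears the formal positive charge, and C2 is a methylene end with the formal negative charge. Its partner `CCC[C:8]1=[CH:4]CCC1` is a five-membered ring with one double bond. C8 carries the propyl group, and C4 carries one hydrogen. C9 goes to C4, and C2 goes to C8.

The product `CCC[C@:8]12CCC[C@H:4]1[CH:9]=[N:1][CH2:2]2` has two five-membered rings that share one bond. That shared bond is C4-C8, and C8 keeps the propyl group.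

As drawn, from left to right, this step is a 1,3-dipolar cycloaddition of a nitrile ylide to an alkene.

Numbers need a common footing before the path is followed. For all that comes, unless the sentence names something else, read every energy as electronic energy at B3LYP-D3(BJ)/def2-SVP in the gas phase and every barrier as measured from the complex of the two partners. Where bonds are graded, the charges are IAO charges and the bond orders are of Wiberg's kind, in the IAO basis.

The structures name the atoms that meet, and they leave the position of the saddle point open. Where on the path does the transition state lie? 32% of the stretch of the path in which the bonds change lies before the transition state.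

The two new bonds are C9-C4 and C2-C8, and the same saddle point can be placed by them as well. How much of their change in bond order have they made there? The two forming bonds have made 25% of their change in bond order at the transition state, on average: by that measure (under 40% early, over 60% late) it is early; where it lies on the way, in per cent of the stretch, is another measure. At that structure, C9-C4 and C2-C8 are about equally far along at the transition state.

A saddle point has a height as well as a place. How high is the transition state? The climb comes out as an 11.6 kcal/mol barrier at B3LYP-D3(BJ)/def2-SVP in the gas phase, in electronic energy, above the complex of the two partners. Beside it stands a 13.7 kcal/mol barrier at ωB97M-V/def2-TZVP//B3LYP-D3(BJ)/def2-SVP in the gas phase, in electronic energy, above the complex of the two partners.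

C9-C4 closes at one end of the new ring and C2-C8 at the other. Do they change together, or one after the other? Along the path C2-C8 and C9-C4 change together. In numbers, C9-C4 has made half of its change by 50% of the stretch of the path in which the bonds change, and C2-C8 has made half of its change by 49% of that stretch.

The pairs to follow from here are C9 with C4 and C2 with C8. 51% of the way along the stretch of the path in which the bonds change, the electronic energy at B3LYP-D3(BJ)/def2-SVP in the gas phase lies 5.9 kcal/mol above the complex of the two partners; C9-C4 measures 2.21 Å (bond order 0.51), C2-C8 measures 2.25 Å (0.50).

Then the same four atoms come up once more, C9 and C4, C2 and C8. 96% of the way along that stretch, the energy lies at -47.5 kcal/mol; C9-C4 measures 1.68 Å (bond order 0.93), C2-C8 measures 1.77 Å (0.90). The path goes on beyond the point at 96% of that stretch: the energy there is still 16.5 kcal/mol above the minimum at the product end of the path. The calculation gives a -64.0 kcal/mol reaction energy at B3LYP-D3(BJ)/def2-SVP in the gas phase, in electronic energy, between the minima at the two ends of the path. With the geometries unchanged, a better level, ωB97M-V/def2-TZVP, gives this step a reaction energy of -71.6 kcal/mol.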